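`Fc1ccc([C:7]#[N+:5][CH2-:2])cc1.COC(=O)OC[C:3]#[CH:8]>>COC(=O)OC[C:3]1=[CH:8][C:7](c2ccc(F)cc2)=[N:5][CH2:2]1`

`Fc1ccc([C:7]#[N+:5][CH2-:2])cc1.FC(F)C[C:3]#[CH:8]>>Fc1ccc([C:7]2=[N:5][CH2:2][C:3](CC(F)F)=[CH:8]2)cc1`

The two reactions drawn here belong to one class: read from left to right, each is a 1,3-dipolar cycloaddition of a nitrile ylide to an alkyne.

Both reactions share one nitrile ylide and the same pair of reacting ends. In the ylide, a methylene carbon, C2, carries the formal negative charge and is bonded to N5, which carries the formal positive charge. N5 is triply bonded to C7, and C7 bears a phenyl ring with fluorine para to the point of attachment. The partner in each reaction is a terminal alkyne: C8 bears hydrogen, and C3 bears a methylene carbon. In both the methoxycarbonyloxy member and the difluoromethyl member, two bonds form: C7-C8 and C2-C3. C8-C3 drops to a double bond, and the triple bond between C7 and N5 is drawn as a double bond in the product. The one group changed is the substituent on the methylene carbon attached to C3: a methoxycarbonyloxy group, bound through oxygen, in the methoxycarbonyloxy member, and a difluoromethyl group, bound through carbon, in the difluoromethyl member. That group lies further off from the reacting atoms, with the methylene carbon between it and C3. Each product holds a five-membered ring of four carbons and one nitrogen. In that ring, C2 is a methylene carbon between N5 and C3, the fluorophenyl ring stands on C7, and the side chain stands on C3.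

The two barriers have one kind of zero: the separated molecules; electronic energy and the gas phase hold for every barrier here; gaps of 1.0 kcal/mol or less are left uncalled; the energies at both levels rest on the geometries optimised at B3LYP-D3(BJ)/def2-SVP.

The barriers at B3LYP-D3(BJ)/def2-SVP are 3.2 kcal/mol for the methoxycarbonyloxy member and 5.5 kcal/mol for the difluoromethyl member; the methoxycarbonyloxy member's is the lower by 2.3 kcal/mol.

At ωB97M-V/def2-TZVP the barrier is 6.2 kcal/mol for the methoxycarbonyloxy member and 8.2 kcal/mol for the difluoromethyl member: the methoxycarbonyloxy member has the lower one, by 2.0 kcal/mol.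

Going from B3LYP-D3(BJ)/def2-SVP to ωB97M-V/def2-TZVP, the barrier of the methoxycarbonyloxy member moves by +3.0 kcal/mol, that of the difluoromethyl member by +2.7 kcal/mol; the gap, the difluoromethyl member's barrier less the methoxycarbonyloxy member's, goes from +2.3 kcal/mol to +2.0 kcal/mol: a move of 0.3 kcal/mol.

Taking the counted pairs of the class together, 136 pairs of 153 reactions, a single barrier moves by a median of 2.8 kcal/mol, the gap of a pair by a median of 0.5 kcal/mol, signs left aside; eight of ten gaps keep within 0.7 kcal/mol; the order that is called at B3LYP-D3(BJ)/def2-SVP, in 99 pairs, stands at ωB97M-V/def2-TZVP in 71, is turned round in none and is too close to call in 28; this pair is one of those counted.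

For a further pair of this class, take the gap at B3LYP-D3(BJ)/def2-SVP as the estimate of the gap at ωB97M-V/def2-TZVP, usually to within 0.7 kcal/mol; against a gap's 0.5 kcal/mol, a barrier's own median move is 2.8 kcal/mol: twice as much or more; the 0.7 kcal/mol comes from the spread of the gaps' moves and holds nothing of the error of either level.

Worked on this pair: a move of 0.3 kcal/mol, within the 0.7 kcal/mol that eight of ten keep; and the order stands: the lower barrier is the methoxycarbonyloxy member's at B3LYP-D3(BJ)/def2-SVP and at ωB97M-V/def2-TZVP.

How often such an estimate holds was counted on some computed cases of the class; for further cases it may hold less often.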